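`CC(=O)[C:1]#[N+:2][O-:6].C1CC[C:3](=[S:8])C1`

An acetyl group sits directly on C1 of `CC(=O)[C:1]#[N+:2][O-:6]`: its carbonyl carbon is bonded to C1 and carries a methyl group. The other bond of C1 runs to N2 and is drawn as a triple bond. N2 bears a formal positive charge, and O6, the terminal atom of the chain, bears a formal negative charge. In `C1CC[C:3](=[S:8])C1`, C3 is a member of a five-membered carbon ring and is joined to S8 by a double bond. Two ring methylene groups stand next to C3, one on each side, and S8 is terminal. None of the atoms C1, N2, O6, C3 and S8 carries a hydrogen. The whole step as drawn is `CC(=O)[C:1]#[N+:2][O-:6].C1CC[C:3](=[S:8])C1>>CC(=O)[C:1]1=[N:2][O:6][C:3]2(CCCC2)[S:8]1`. As drawn, from left to right, this step is a 1,3-dipolar cycloaddition of a nitrile oxide to a thiocarbonyl group.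

Two bonds form. C1-S8 joins the carbon of the nitrile oxide to the sulfur of the thiocarbonyl group, and O6-C3 joins the terminal oxygen to the thiocarbonyl carbon. The nitrile oxide brings three atoms to the new connection, C1, N2 and O6, and the thione brings two, C3 and S8. At the saddle point these reacting atoms form a ring of five atoms. S8-C3 drops to a single bond. C1-N2 is drawn as a triple bond in the reactant and as a double bond in the product, while N2-O6 is drawn as a single bond on both sides. The formal charges on N2 and O6 are absent from the drawn product.

The product `CC(=O)[C:1]1=[N:2][O:6][C:3]2(CCCC2)[S:8]1` contains a five-membered ring that runs through C1, N2, O6, C3 and S8. In that structure, C1 still carries the acetyl group and is bonded to N2 and S8. S8 links C1 to C3, and O6 links N2 to C3. C3 now has four single bonds, to O6, to S8 and to the two ring methylene carbons, and it is the spiro atom shared by the carbon ring and the new ring. The acetyl group and the methylene groups are drawn alike on both sides of the reaction.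

A bond's progress is the share made of its change in Wiberg bond order from end to end of the path; the energies, electronic, in the gas phase, at B3LYP-D3(BJ)/def2-SVP, count from the complex of the two partners. 8.4 kcal/mol up to the saddle point, -28.0 kcal/mol from end to end of the path. At the saddle point C1-S8 measures 2.41 Å (bond order 0.30) and O6-C3 measures 2.40 Å (bond order 0.19). At the saddle point the two forming bonds have come 25% of their way on the mean; its class, 64 steps computed alike, has a median of 23%, with eight of ten from 18% to 24%: this step lies at the upper edge of that span, within a point of its end. These steps split at their median reaction energy, -35.4 kcal/mol: the more downhill half has its saddle points at a median of 20%, the other half at 24%: in this class the bonds have come less far at the saddle points of the more downhill steps; this step is of the less downhill half. Over 154 classes computed alike the classes' saddle points lie at a median of 26% in the most downhill third of the classes, by their median reaction energies (-108.0 kcal/mol to -35.0 kcal/mol), of 39% in the middle third and of 51% in the third at the uphill end (-10.0 kcal/mol to +38.3 kcal/mol); this step's class, at -35.4 kcal/mol, stands in the first third; for related steps textbooks know this direction, the more downhill the earlier the saddle point, as the Hammond postulate. A next step of this step's class has 5 points to allow for around the class's median: eight of ten or more of its steps keep within that; less far the more downhill that next step is. This step's reaction energy is better taken from ωB97M-V/def2-TZVP, which on the same geometries gives -37.6 kcal/mol. At ωB97M-V/def2-TZVP the median reaction energy for this step's class would be about -45 kcal/mol in place of -35.4 kcal/mol.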